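Notes to self on the methane loss from `C[C:1](=[C:3](N)[NH2:5])[CH:2](C)[CH3:9]`. Start with what the drawing shows. C3 carries two amino groups; one of them is N5, which bears H5. C3 is doubly bonded to C1, and C1 carries a methyl group and the isopropyl carbon C2. C2 holds a hydrogen and two methyl groups, one of which is C9. With labels the whole step is `C[C:1](=[C:3](N)[NH2:5])[CH:2](C)[CH3:9]>>[H]/[N:5]=[C:3](N)/[C:1](C)=[CH:2]\C.[CH4:9]`.

Walk round the reacting atoms: H5, N5, C3, C1, C2, C9. That is a ring of six atoms at the transition state. C9-H5 forms. N5-H5 breaks. C2-C9 breaks. The drawn double bond moves along the chain: C3-N5 rises to a double bond, C3-C1 drops to a single bond, C2-C1 rises to a double bond. What leaves is methane, `C`, and what stays is `[H]/N=C(N)/C(C)=C\C`.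

Before looking at any numbers, the blind forecast. The forecaster reasoned that a saturated methyl carbon should be a poor place to deliver a hydrogen. It thought that the carbon-carbon bond to be cut and the nitrogen-hydrogen bond would both be strong. The forecaster judged that nothing in the molecule would be charged or strongly polarised, so it expected a costly climb. The forecaster argued that the new bond to C9 would only form once the hydrogen had travelled a long way. It therefore expected H5 to come off N5 before being bound to C9, and it expected a late transition state. The forecaster pictured one single stage, and it expected no resting point on the way.

Now along the path. Conventions for these notes: what follows is electronic energy at B3LYP-D3(BJ)/def2-SVP in the gas phase wherever nothing else is named, with each barrier counted from the minimum at the reactant end of the path. Also, the bond orders are of Wiberg's kind, in the IAO basis.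

The thing to look at near the reactant end is where H5 stands between N5 and C9, and what length the bond from C2 to the leaving methyl has there. In the calculation, 26% into the stretch of the path in which the bonds change, the electronic energy at B3LYP-D3(BJ)/def2-SVP in the gas phase stands at 41.8 kcal/mol above the minimum at the reactant end of the path; C9-H5 is 1.86 Å long (bond order 0.06), N5-H5 is 1.02 Å long (0.84), C2-C9 is 2.08 Å long (0.78).

Next question: where is the top? The computed path answers that the transition state comes at 60% of the stretch of the path in which the bonds change. On the location of the saddle point, the blind forecast that the transition state would be late does not hold: judged by how far the bond changes have come, the transition state is central. The state of the three bonds at the top comes as three statements. C2-C9 is further along than C9-H5 at the transition state. C2-C9 is further along than N5-H5 at the transition state. N5-H5 and C9-H5 are about equally far along at the transition state.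

How high is the top? The saddle point of the path stands for a barrier of 58.6 kcal/mol in electronic energy above the minimum at the reactant end of the path at B3LYP-D3(BJ)/def2-SVP in the gas phase. A single-point energy on the same geometries yields a barrier of 65.1 kcal/mol in electronic energy above the minimum at the reactant end of the path at ωB97M-V/def2-TZVP//B3LYP-D3(BJ)/def2-SVP in the gas phase. Set against the first of those numbers, the blind forecast of 62.0 kcal/mol for the barrier in electronic energy above the minimum at the reactant end of the path at B3LYP-D3(BJ)/def2-SVP in the gas phase lies 3.4 kcal/mol over the calculated value.

For the hydrogen transfer, the midpoints of the two bonds to H5 are worth noting down. According to the bond orders, N5-H5 is half changed at 63% of the stretch of the path in which the bonds change, and C9-H5 is half changed at 64% of that stretch. As to the sequence, the blind forecast that N5-H5 would change before C9-H5 along the path does not hold: along the path N5-H5 and C9-H5 change together.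

Past the top, look again at H5 and at the distance of the methyl carbon from C2. On the product side, 74% into the stretch of the path in which the bonds change, the electronic energy at B3LYP-D3(BJ)/def2-SVP in the gas phase stands at 43.7 kcal/mol above the minimum at the reactant end of the path; C9-H5 is 1.15 Å long (bond order 0.77), N5-H5 is 1.58 Å long (0.16), C2-C9 is 2.43 Å long (0.08).

Remaining item, the number of stages. The blind forecast that the path would run in one stage holds: the path has a single stage.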